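`COC(=O)c1ccc(-[c:7]2[n:2][n:6][n:1](C)[n:5]2)o1`

Look first, class, at what sits on the ring. The molecule on the left holds a five-membered tetrazole ring. Its carbon, C7, carries a furan ring, and that furan carries an ester group at the other carbon beside its oxygen. One ring nitrogen, N1, carries a methyl group; N2, N6 and N5 carry no group. Here is the step as drawn: `COC(=O)c1ccc(-[c:7]2[n:2][n:6][n:1](C)[n:5]2)o1>>COC(=O)c1ccc([C:7]#[N+:5][N-:1]C)o1.[N:2]#[N:6]`. As drawn, from left to right, this step is a loss of dinitrogen from a 2,5-disubstituted tetrazole to a nitrile imine.

Which bonds go? Read the two sides and you see that C7-N2 and N1-N6 break. N2 and N6 leave as dinitrogen, and the chain of C7, N5 and N1 remains on the furan ring.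

What would you expect from the structures alone? The forecaster reasoned that the step would destroy the tetrazole ring and form a high-energy dipole. That should make the step uphill, and the transition state should be late and product-like, with the ring opened wide. The forecaster expected this cost to appear in the barrier. For the two bonds, the forecaster reasoned that the furan on C7 could spread the developing charge as C7-N2 stretched. It expected C7-N2 to stretch ahead of N1-N6. The forecaster pictured one motion through a single transition state with no intermediate.

Now follow the path in the calculation. Energies are given in electronic energy at B3LYP-D3(BJ)/def2-SVP in the gas phase, unless something else is named, and a barrier is counted from the minimum at the reactant end of the path. Bond orders are Wiberg bond orders in the IAO basis.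

Take the bonds C7-N2 and N1-N6 on the climb: 51% into the stretch of the path in which the bonds change, the electronic energy at B3LYP-D3(BJ)/def2-SVP in the gas phase stands at 43.3 kcal/mol above the minimum at the reactant end of the path; C7-N2 is 1.73 Å long (bond order 0.63), N1-N6 is 2.10 Å long (0.40). Where does the transition state lie? The transition state lies at 56% of the stretch of the path in which the bonds change. As for the position of the saddle point, the blind forecast that the transition state would be late holds: the two breaking bonds have made 68% of their change in bond order at the transition state, on average: by that measure (under 40% early, over 60% late) it is late; where it lies on the way, in per cent of the stretch, is another measure.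

How high is the transition state? The calculation gives a 52.2 kcal/mol barrier in electronic energy above the minimum at the reactant end of the path at ωB97M-V/def2-TZVP//B3LYP-D3(BJ)/def2-SVP in the gas phase. The path's own figure is a 43.9 kcal/mol barrier in electronic energy above the minimum at the reactant end of the path at B3LYP-D3(BJ)/def2-SVP in the gas phase. The blind forecast of 38.0 kcal/mol for the barrier in electronic energy above the minimum at the reactant end of the path at B3LYP-D3(BJ)/def2-SVP in the gas phase came out 5.9 kcal/mol too low.

Where do C7-N2 and N1-N6 stand on the far side of the transition state? 74% into the stretch of the path in which the bonds change, the electronic energy at B3LYP-D3(BJ)/def2-SVP in the gas phase stands at 39.2 kcal/mol above the minimum at the reactant end of the path; C7-N2 is 2.10 Å long (bond order 0.22), N1-N6 is 2.30 Å long (0.17). The point at 74% of that stretch is not the path's end: its energy stands 17.2 kcal/mol above the minimum at the product end of the path. The step carries a 22.0 kcal/mol reaction energy in electronic energy between the minima at the two ends of the path at B3LYP-D3(BJ)/def2-SVP in the gas phase.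

Do the two breaking bonds change together or one after the other? The blind forecast that C7-N2 would change before N1-N6 along the path has the numbers leaning against it: they put N1-N6 ahead, though not by enough on every measure for a firm call. On the form of the whole path, the forecast that the path would run in one stage holds: along the path the bonds change in one stage.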